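`CC(C)(C)[C:6]1=[C:3](C)[CH2:8][S@@:1](=O)[O:4][CH2:9]1>>CC(C)(C)[C:6]([C:3](C)=[CH2:8])=[CH2:9].O=[S:1]=[O:4]`

`COC(=O)[C:6]1=[C:3](C)[CH2:8][S@:1](=O)[O:4][CH2:9]1>>COC(=O)[C:6]([C:3](C)=[CH2:8])=[CH2:9].O=[S:1]=[O:4]`

One class holds both reactions shown: taken from left to right as drawn, either one is a retro-hetero-Diels-Alder loss of sulfur dioxide from a sultine to a diene.

The tert-butyl member and the methoxycarbonyl member share one frame: on the left-hand side stands a six-membered ring of C3, C6, C9, O4, S1 and C8, with a methyl group on C3 and an extra oxygen on S1 outside the ring. On the right-hand side of each stand two molecules: an open-chain diene with the carbon chain C8, C3, C6, C9, and sulfur dioxide, which holds S1, O4 and the extra oxygen. Two bonds break, C8-S1 and C9-O4, and that opens the ring. C3-C6 drops to a single bond. C8-C3 and C6-C9 each rise to a double bond, and C8 and C9 are the methylene ends of the diene. O4-S1 rises to a double bond. The one group that is changed stands on C6: a tert-butyl group in the tert-butyl member, a methoxycarbonyl group in the methoxycarbonyl member. It is attached through its own carbon, on the left to the ring carbon C6 and on the right to the inner diene carbon C6. C6 is thus an atom whose bonds change, through C3-C6 and C6-C9. The C9-O4 bond that breaks stands one atom along, on C9, the neighbour of C6; C8-S1 lies beyond C3.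

The reaction energies compared are electronic ones, from the single level B3LYP-D3(BJ)/def2-SVP; a difference of 1.0 kcal/mol or less is too close to call; above that, the lower reaction energy is the more negative or less positive one; right-hand side less left-hand side, taken between the separate, relaxed molecules of the two sides: that is either member's reaction energy; the structures of reactants and products were optimised once, in the gas phase, and both media use them.

Taken in the gas phase, the reaction energy is 14.6 kcal/mol in the tert-butyl member's case and 16.9 kcal/mol in the methoxycarbonyl member's; the difference comes to 2.3 kcal/mol, and the lower value belongs to the tert-butyl member.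

In a conductor-like polarizable continuum model of toluene the tert-butyl member shows a reaction energy of 15.4 kcal/mol, the methoxycarbonyl member one of 17.3 kcal/mol: the tert-butyl member is lower in reaction energy by 1.9 kcal/mol.

The difference, the methoxycarbonyl member's reaction energy less the tert-butyl member's, is what a formal exchange would cost or give: the methoxycarbonyl member's reaction forwards together with the tert-butyl member's backwards.

From the gas phase to the conductor-like model of toluene, +0.8 kcal/mol is the shift of the tert-butyl member's reaction energy and +0.4 kcal/mol that of the methoxycarbonyl member's: the difference goes from +2.3 kcal/mol to +1.9 kcal/mol, a change of 0.4 kcal/mol.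

For this class the count runs over 306 pairs, which draw on 266 reactions: 0.2 kcal/mol is the median size of a difference's change, 0.4 kcal/mol that of a reaction energy's shift; in eight pairs out of ten the change is 0.4 kcal/mol or less; 159 pairs can be ranked in the gas phase, and in the conductor-like model of toluene the ranking is unchanged in 148, reversed in none and lost, as too close, in 11; this pair is one of the pairs counted for the class.

For a pair of the class that was not counted, take the difference as it stands in the gas phase and use that value in the conductor-like model of toluene: eight pairs out of ten stay within 0.4 kcal/mol; in 148 of the 159 ranked pairs the lower member stays the same; single reaction energies are shifted at least twice as much, 0.4 kcal/mol against 0.2 kcal/mol in the median; the 0.4 kcal/mol reflects how the differences scatter, not how accurate the continuum model is.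

Held against that rule, this pair's difference changes by 0.4 kcal/mol, within the rule's 0.4 kcal/mol; the tert-butyl member stays the lower member, in the gas phase and in the conductor-like model of toluene.

How often such an estimate holds was counted on some computed cases of the class; for further cases it may hold less often.

A basis as small as def2-SVP describes oxidised sulfur poorly. B3LYP-D3(BJ)/def2-SVP puts the gas-phase reaction energies too high: on the same geometries ωB97M-V/def2-TZVP gives +7.2 kcal/mol for the tert-butyl member and +10.6 kcal/mol for the methoxycarbonyl member.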